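`C[N+:7](=[CH2:5])[N-:9]C(=O)C(F)(F)F.CC(=O)[C:8](C)=[CH2:3]>>CC(=O)[C@@:8]1(C)[CH2:5][N:7](C)[N:9](C(=O)C(F)(F)F)[CH2:3]1`

`C[N+:7](=[CH2:5])[N-:9]C(=O)C(F)(F)F.CS(=O)(=O)[C:8](C)=[CH2:3]>>CS(=O)(=O)[C@:8]1(C)[CH2:5][N:7](C)[N:9](C(=O)C(F)(F)F)[CH2:3]1`

One class holds both reactions shown: taken from left to right as drawn, either one is a 1,3-dipolar cycloaddition of an azomethine imine to an alkene.

The acetyl member and the methylsulfonyl member differ in one group on C8 of the alkene: an acetyl group in the one, a methylsulfonyl group in the other. On the left-hand side of each reaction stand two separate molecules. One is the same in both members: a chain of C5, N7 and N9, in which the methylene carbon C5 is double-bonded to N7, N7 bears a methyl group and a formal positive charge, and N9 bears a trifluoroacetyl group and a formal negative charge. The other is the alkene, in which the terminal methylene carbon C3 is double-bonded to C8, and C8 carries a methyl group and the varied group. On the right-hand side of each reaction stands one neutral molecule that contains a five-membered ring. The ring atoms are C8, C5, N7, N9 and C3, in that order. The right-hand side has two bonds that the left-hand side lacks: C5-C8 and N9-C3. C5-N7 and C8-C3 each drop to a single bond, and the formal charges on N7 and N9 are gone. The varied group sits directly on C8, an atom whose bonds change: on the left-hand side C8 is an alkene carbon, on the right-hand side a ring carbon joined to C5 and C3.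

The reaction energies compared are electronic ones, for the gas phase; one definition serves both members: right-hand side less left-hand side, taken between the separate, relaxed molecules of the two sides; lower means further towards the negative; at 1.0 kcal/mol or less apart, two reaction energies are too close to call; at neither level is a structure relaxed again: reactants and products stand as optimised at B3LYP-D3(BJ)/def2-SVP.

At M06-2X/def2-TZVP, -39.9 kcal/mol is computed as the reaction energy of the acetyl member, -44.1 kcal/mol as that of the methylsulfonyl member: a difference of 4.2 kcal/mol, and the methylsulfonyl member lies lower.

The acetyl member has a reaction energy of -43.0 kcal/mol at ωB97M-V/def2-TZVP, the methylsulfonyl member one of -47.0 kcal/mol: the methylsulfonyl member is lower in reaction energy by 4.0 kcal/mol.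

The difference, the methylsulfonyl member's reaction energy less the acetyl member's, is itself a reaction energy: that of a formal exchange, the methylsulfonyl member's reaction run forwards and the acetyl member's run backwards.

Putting ωB97M-V/def2-TZVP in place of M06-2X/def2-TZVP shifts the acetyl member's reaction energy by -3.1 kcal/mol and the methylsulfonyl member's by -2.9 kcal/mol; with its sign, the difference is -4.2 kcal/mol before and -4.0 kcal/mol after the change, 0.2 kcal/mol apart.

For this class the count runs over 113 pairs, which draw on 146 reactions: 0.2 kcal/mol is the median size of a difference's change, 2.8 kcal/mol that of a reaction energy's shift; in eight pairs out of ten the change is 0.5 kcal/mol or less; a lower member is named at M06-2X/def2-TZVP in 82 pairs; at ωB97M-V/def2-TZVP that member stays lower in 76, gives way in none, and the call is too close in 6; that count includes this pair.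

For one more pair from the class, no correction is applied: the difference at M06-2X/def2-TZVP is taken over at ωB97M-V/def2-TZVP, and eight times out of ten that misses by 0.5 kcal/mol or less; of the 82 ranked pairs the ranking survives in 76; the 0.2 kcal/mol of a difference compares with 2.8 kcal/mol for a reaction energy on its own: at least double; the accuracy of either level is not what these counts test.

This pair's own difference changes by 0.2 kcal/mol between the two settings, within the rule's 0.5 kcal/mol; the ranking is the same both times: the methylsulfonyl member lies lower at M06-2X/def2-TZVP and at ωB97M-V/def2-TZVP.

How often such an estimate holds was counted on some computed cases of the class; for further cases it may hold less often.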